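`Cl[C:1]#[N+:8][O-:2].CC(=O)O[C:7]1=[CH:4]CCCC1>>CC(=O)O[C@:7]12CCCC[C@H:4]1[C:1](Cl)=[N:8][O:2]2`

`Cl[C:1]#[N+:8][O-:2].CC(=O)[C:7]1=[CH:4]CCCC1>>CC(=O)[C@@:7]12CCCC[C@@H:4]1[C:1](Cl)=[N:8][O:2]2`

Each of the two reactions drawn here, read from left to right, is a 1,3-dipolar cycloaddition of a nitrile oxide to an alkene.

The single change between the two structures is the group on C7: the acetoxy member carries an acetoxy group, bonded to C7 through its ester oxygen, and the acetyl member carries an acetyl group, bonded to C7 through its carbonyl carbon. The dipole is common to both members: a nitrile oxide in which C1 bears a chlorine atom and is triply bonded to N8, which carries the positive charge and is bonded to the negatively charged O2. The alkene in each member is a cyclohexene with its double bond between C7 and C4; C7 holds the varied group and C4 holds one hydrogen. Two bonds form in both reactions, C1-C4 and O2-C7, and no bond breaks as drawn. C4-C7 drops to a single bond, and C1-N8 goes from triple to double. The varied group thus stands directly on a reacting atom, C7, one end of the new bond O2-C7. Each product is an isoxazoline, a ring of five atoms running C1, N8, O2, C7, C4, with chlorine on C1, fused to the six-membered carbocycle along C4-C7.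

Both members' barriers are counted from the separated molecules; one set of geometries, from the gas phase, serves both media; the barriers are given in electronic energy, all of them at B3LYP-D3(BJ)/def2-SVP; which barrier is the lower is said only for gaps over 1.0 kcal/mol.

In the gas phase, the acetoxy member has a barrier of 3.5 kcal/mol and the acetyl member one of 2.6 kcal/mol: 0.9 kcal/mol apart, and so too close to call.

In a conductor-like polarizable continuum model of toluene the barrier is 4.9 kcal/mol for the acetoxy member and 3.6 kcal/mol for the acetyl member; the gap is 1.3 kcal/mol, and the lower barrier is the acetyl member's.

With the change of medium the acetoxy member's barrier moves by +1.4 kcal/mol and the acetyl member's by +1.0 kcal/mol; the gap between the two, counted as the acetyl member's barrier less the acetoxy member's, changes from -0.9 kcal/mol to -1.3 kcal/mol, by 0.4 kcal/mol.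

Taking the counted pairs of the class together, 781 pairs of 884 reactions, the median size of a barrier's move is 0.9 kcal/mol, that of a gap's move 0.2 kcal/mol; 0.4 kcal/mol or less is the move of eight gaps in ten; where the gap is called in the gas phase, in 445 pairs, the order holds in the conductor-like model of toluene in 420, turns in none and is too close to call in 25; this pair is among those counted.

Should a further pair of this class come up, the estimate of the gap in the conductor-like model of toluene is the gap in the gas phase, to within 0.4 kcal/mol in eight cases of ten; the barriers themselves move at least twice as far: 0.9 kcal/mol in the median against 0.2 kcal/mol; these numbers leave aside how near the continuum model comes to the truth.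

For this pair the gap's move is 0.4 kcal/mol: within the 0.4 kcal/mol that covers eight cases of ten; in the gas phase the two are too close to call; in the conductor-like model of toluene the acetyl member has the lower barrier.

How often such an estimate holds was counted on some computed cases of the class; for further cases it may hold less often.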